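What does swapping the benzyl group for a 3-cyanophenyl group do to the barrier of this ring closure?

Let us begin with what sits on the reacting atoms. In the diene `[CH2:1]=[CH:8][C:7](=[CH2:4])Br`, bromine stands on C7, beside the reacting end C4, while the other reacting end, C1, is a plain methylene end. The aldehydes `[O:6]=[CH:9]CCc1ccccc1` and `N#Cc1cccc(C[CH:9]=[O:6])c1` each bring C9 and O6, and C9 carries one hydrogen and a methylene group. That methylene bears the benzyl group in one member and the 3-cyanophenyl group in the other. The varied group therefore stands one atom away from C9, and none of its atoms gains or loses a bond.

Here is the first member as drawn: `Br[C:7]([CH:8]=[CH2:1])=[CH2:4].c1ccc(CC[CH:9]=[O:6])cc1>>Br[C:7]1=[CH:8][CH2:1][C@H:9](CCc2ccccc2)[O:6][CH2:4]1`. Two bonds form, C1-C9 and C4-O6, and the reacting atoms make a ring of six atoms in an exo transition state. In the drawn product, C8-C7 rises to a double bond, while C1-C8, C7-C4 and C9-O6 each drop to a single bond.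

From the structures one would expect the barrier to depend mostly on how electrophilic C9 is. The forecaster reasoned that anything draining electron density from C9 and O6 would make the attack by C1 easier. The 3-cyanophenyl ring was thought to pull on C9 through the one methylene. The forecaster judged that the chain of the benzyl member would act much like a simple alkyl chain. The forecaster expected the 3-cyanophenyl member to have the lower barrier. It reasoned that the one saturated carbon in between would limit the gap.

What follows is electronic energy at ωB97M-V/def2-TZVP on geometries from B3LYP-D3(BJ)/def2-SVP in the gas phase, with each barrier counted from the separated molecules, wherever nothing else is named. The blind forecast that the 3-cyanophenyl member would have the lower barrier holds: the barrier in electronic energy above the separated molecules at ωB97M-V/def2-TZVP//B3LYP-D3(BJ)/def2-SVP in the gas phase for the 3-cyanophenyl member, 25.5 kcal/mol, is lower than that for the benzyl member, 27.5 kcal/mol. On the size of the gap, the blind forecast of 1.5 kcal/mol for the gap by which the 3-cyanophenyl member would lie below the other, both barriers taken in electronic energy above the separated molecules at ωB97M-V/def2-TZVP//B3LYP-D3(BJ)/def2-SVP in the gas phase, came out 0.5 kcal/mol too small, which counts as a hit. For the swap you asked about, the barrier in electronic energy above the separated molecules at ωB97M-V/def2-TZVP//B3LYP-D3(BJ)/def2-SVP in the gas phase of the 3-cyanophenyl member lies 2.0 kcal/mol below that of the benzyl member.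

Now look at the two transition states side by side. Charges are IAO charges and bond orders are Wiberg bond orders in the IAO basis, at B3LYP-D3(BJ)/def2-SVP. The bonds to ask about are C1-C9, at C9 itself, and then C4-O6, along with the charges on the four atoms they join. Here, the two members are about the same in the share of its change in bond order that C1-C9 has made, the share of its change in bond order that C4-O6 has made, the charge on C1, the charge on C4, the charge on C9 and the charge on O6, all at the transition state. As for the place of the saddle point along the path, the transition state is central in both members.

At the end of the step, the reaction energy in electronic energy between the separate, relaxed molecules of the two sides at ωB97M-V/def2-TZVP//B3LYP-D3(BJ)/def2-SVP in the gas phase for the benzyl member, -29.7 kcal/mol, and that for the 3-cyanophenyl member, -30.2 kcal/mol, are about the same. For a last look, the barrier in electronic energy above the separated molecules at B3LYP-D3(BJ)/def2-SVP in the gas phase for the benzyl member, 21.8 kcal/mol, is higher than that for the 3-cyanophenyl member, 19.4 kcal/mol.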